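`c1ccc([C:4]#[N+:6][CH2-:2])cc1.c1cc([C:5]#[CH:3])ccn1`

What does replacing the 4-pyridyl group on C5 by a pentafluorophenyl group do to the barrier of this cycloaddition? The 4-pyridyl member is drawn as `c1ccc([C:4]#[N+:6][CH2-:2])cc1.c1cc([C:5]#[CH:3])ccn1>>c1ccc([C:4]2=[N:6][CH2:2][CH:3]=[C:5]2c2ccncc2)cc1`. In `[CH2-:2][N+:6]#[C:4]c1ccccc1`, C4 carries the phenyl group and is joined through N6 to the methylene end C2. The alkyne `[CH:3]#[C:5]c1ccncc1` has a hydrogen on C3 and the aryl group on C5. The bonds C4-C5 and C2-C3 form. The product `[CH:3]1=[C:5](c2ccncc2)[C:4](c2ccccc2)=[N:6][CH2:2]1` has a five-membered ring. The other member starts from `[CH:3]#[C:5]c1c(F)c(F)c(F)c(F)c1F`, with the pentafluorophenyl group on that same C5. The change therefore sits directly on an atom that gains a bond.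

From the structures one would expect the filled orbital at the methylene end to meet the empty orbital of the alkyne. The forecaster expected the barrier to drop as the aryl group drew electron density from the triple bond. The forecaster reasoned that the pentafluorophenyl group would pull harder than the 4-pyridyl group and lower that orbital further. The forecaster expected the ortho fluorines beside the phenyl ring on C4 to offset part of that effect. The forecaster concluded that the pentafluorophenyl member should have the lower barrier and that the ortho fluorines would trim the gap.

Energies are given in electronic energy at ωB97M-V/def2-TZVP//B3LYP-D3(BJ)/def2-SVP in the gas phase, unless something else is named, and a barrier is counted from the separated molecules. On the order of the two members, the blind forecast that the pentafluorophenyl member would have the lower barrier holds: the barrier in electronic energy above the separated molecules at ωB97M-V/def2-TZVP//B3LYP-D3(BJ)/def2-SVP in the gas phase for the pentafluorophenyl member, 4.1 kcal/mol, is lower than that for the 4-pyridyl member, 6.4 kcal/mol. The blind forecast of 2.5 kcal/mol for the gap by which the pentafluorophenyl member would lie below the other, both barriers taken in electronic energy above the separated molecules at ωB97M-V/def2-TZVP//B3LYP-D3(BJ)/def2-SVP in the gas phase, came out 0.2 kcal/mol too large, which counts as a hit. In the calculation, the barrier in electronic energy above the separated molecules at ωB97M-V/def2-TZVP//B3LYP-D3(BJ)/def2-SVP in the gas phase of the 4-pyridyl member lies 2.3 kcal/mol above that of the pentafluorophenyl member.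

Now the transition states. The charges are IAO charges and the bond orders are of Wiberg's kind, in the IAO basis, at B3LYP-D3(BJ)/def2-SVP. The transition state is early in both members. The bond to ask about at once is C4-C5, the one that reaches the changed atom, and then C2-C3. For these forming bonds and the atoms at their ends, the two members are about the same in the mean share of their change in bond order that the two forming bonds have made, the charge on C4, the charge on C2 and the charge on C5, all at the transition state. Next comes the alkyne terminus, where the calculation has a charge of -0.22 e on C3 at the transition state of the 4-pyridyl member and a charge of -0.20 e on C3 at the transition state of the pentafluorophenyl member. On how evenly C2-C3 and C4-C5 change, the synchronicity at the transition state of the 4-pyridyl member, 0.65, is larger than that at the transition state of the pentafluorophenyl member, 0.59.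

The step ends at the product ring, and there the reaction energy in electronic energy between the separate, relaxed molecules of the two sides at ωB97M-V/def2-TZVP//B3LYP-D3(BJ)/def2-SVP in the gas phase for the 4-pyridyl member, -95.8 kcal/mol, is higher than that for the pentafluorophenyl member, -97.2 kcal/mol. A second pair of barriers closes the answer: the barrier in electronic energy above the separated molecules at B3LYP-D3(BJ)/def2-SVP in the gas phase for the 4-pyridyl member, 1.5 kcal/mol, is higher than that for the pentafluorophenyl member, -2.1 kcal/mol.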